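Let us start with what you can read off the drawing. One partner, `C/[N:2]=[N+:4](\C)[N-:8]C(=O)C(F)(F)F`, is a chain of three nitrogen atoms. At one end stands N2, which carries a methyl group and a double bond to N4. In the middle stands N4, with a second methyl group and the formal positive charge. At the other end stands N8, with the formal negative charge and a trifluoroacetyl group. The carbonyl carbon of that group is bonded directly to N8 and bears the trifluoromethyl group. The other partner, `[CH:6]#[C:7]CC(=O)OC`, has a triple bond between C6 and C7. C6 is the terminal carbon and carries one hydrogen. C7 carries a methylene group, and that methylene group leads on to the methyl ester.

Now read the two sides of the step, with the labels on: `C/[N:2]=[N+:4](\C)[N-:8]C(=O)C(F)(F)F.COC(=O)C[C:7]#[CH:6]>>COC(=O)C[C:7]1=[CH:6][N:2](C)[N:4](C)[N:8]1C(=O)C(F)(F)F`.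

As drawn, from left to right, this step is a 1,3-dipolar cycloaddition of an azimine to an alkyne.

On the right you find a ring of five atoms: C6, C7, N8, N4 and N2. Two bonds form to close it, N2-C6 and N8-C7. In the drawing, N2-N4 drops to a single bond, and C6-C7 goes from triple to double. The methyl groups stay on N2 and N4, the trifluoroacetyl group stays on N8, the side chain with the ester stays on C7, and C6 keeps its hydrogen. The right-hand side is drawn with no formal charges.

Now to the calculation, and one convention to keep in mind: barriers are counted from the complex of the two partners; unless something else is named they are given in electronic energy, in the gas phase, at B3LYP-D3(BJ)/def2-SVP. By bond order is meant the Wiberg bond order in the IAO basis.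

Look at N2 with C6, and at N8 with C7: at 2% of the stretch of the path in which the bonds change the electronic energy at B3LYP-D3(BJ)/def2-SVP in the gas phase is 6.0 kcal/mol above the complex of the two partners, with N2-C6 at 2.50 Å (bond order 0.07), N8-C7 at 2.65 Å (0.05).

Where does the transition state lie? The transition state lies at 40% of the stretch of the path in which the bonds change.

How far have the two forming bonds come there? The two forming bonds have made 31% of their change in bond order at the transition state, on average: by that measure (under 40% early, over 60% late) it is early; where it lies on the way, in per cent of the stretch, is another measure.

And how high is the barrier? The calculation gives a barrier in electronic energy above the complex of the two partners at B3LYP-D3(BJ)/def2-SVP in the gas phase that comes to 14.5 kcal/mol. Beside it stands a barrier in electronic energy above the complex of the two partners at ωB97M-V/def2-TZVP//B3LYP-D3(BJ)/def2-SVP in the gas phase that comes to 18.4 kcal/mol.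

Along the path the bonds change in one stage.

What do N2-C6 and N8-C7 look like on the other side of the transition state? At 75% of the stretch of the path in which the bonds change the electronic energy at B3LYP-D3(BJ)/def2-SVP in the gas phase is 9.3 kcal/mol below the complex of the two partners, with N2-C6 at 1.59 Å (bond order 0.93), N8-C7 at 1.84 Å (0.69).

Note that the point at 75% of that stretch is not the path's end: its energy stands 40.0 kcal/mol above the minimum at the product end of the path. The step as a whole comes with a reaction energy in electronic energy between the minima at the two ends of the path at B3LYP-D3(BJ)/def2-SVP in the gas phase that comes to -49.3 kcal/mol.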